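A: Start with what is drawn in `[CH2:1]=[CH:3][O:6][CH2:8][C:4](=[CH2:7])c1ccccc1F`. C4 carries a phenyl ring with a fluorine beside the point of attachment. C4 is also double-bonded to the methylene C7 and single-bonded to the methylene C8, and C8 is joined to O6. O6 also holds the vinyl unit, with C3 next to the oxygen and C1 as the terminal methylene.

B: So C1, C3, C7 and C8 carry only hydrogens?

A: Yes. Among the six reacting atoms, the aryl ring on C4 is the one substituent.

B: Which bonds change?

A: C1-C7 forms and O6-C8 breaks. C3-O6 rises to a double bond, and so does C8-C4, while C1-C3 and C4-C7 drop to single bonds. Labelled, the change is `Fc1ccccc1[C:4]([CH2:8][O:6][CH:3]=[CH2:1])=[CH2:7]>>Fc1ccccc1[C:4](=[CH2:8])[CH2:7][CH2:1][CH:3]=[O:6]`. The product is `C=C(CCC=O)c1ccccc1F`.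

B: Then where is the fork, if the bonds are the same?

A: It lies in the name of the path. Each path passes through a ring of six atoms at its transition state, and the two shapes are the chair and the boat.

B: What would one expect from the structures alone?

A: The forecaster reasoned that the unsubstituted framework would favour the chair, with less eclipsing across the ring than the boat. It reasoned that the aryl group on C4 would point outward in both shapes. The forecaster judged that the fluorine would add only a small electronic effect, the same for both paths. The forecaster thought that no tether or polar group would force a boat. The forecaster expected that the chair path would have the lower barrier, and it expected a definite gap between the two barriers. For the energies, energies are given in electronic energy at ωB97M-V/def2-TZVP//B3LYP-D3(BJ)/def2-SVP in the gas phase, unless something else is named, and a barrier is counted from the reactant at its lowest located minimum. The blind forecast that the chair path would have the lower barrier holds: the barrier in electronic energy above the reactant at its lowest located minimum at ωB97M-V/def2-TZVP//B3LYP-D3(BJ)/def2-SVP in the gas phase on the chair path, 30.6 kcal/mol, is lower than that on the boat path, 34.7 kcal/mol. On the size of the gap, the blind forecast of 4.0 kcal/mol for the gap by which the chair path would lie below the other, both barriers taken in electronic energy above the reactant at its lowest located minimum at ωB97M-V/def2-TZVP//B3LYP-D3(BJ)/def2-SVP in the gas phase, came out 0.1 kcal/mol too small, which counts as a hit.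

B: Now the transition states themselves. Where do they stand on the path?

A: By bond order is meant the Wiberg bond order in the IAO basis, by charge the IAO charge, at B3LYP-D3(BJ)/def2-SVP. The transition state is central in both paths.

B: How far has the breaking bond gone in each?

A: O6-C8 has covered 51% of the way to its product bond order at the chair transition state, and O6-C8 has covered 56% of the way to its product bond order at the boat transition state. At the boat transition state, O6-C8 is further along than C1-C7.

B: And the other bond and the charges?

A: The two paths are about the same in the share of its change in bond order that C1-C7 has made, the charge on O6, the charge on C8 and the charge on C7, all at the transition state. For C1, the charge on C1 at the boat transition state, -0.34 e, is more negative than that at the chair transition state, -0.31 e.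

B: What about the two ends of the reaction?

A: Both paths lead to the same product. The reaction energy in electronic energy between the separate, relaxed molecules of the two sides at ωB97M-V/def2-TZVP//B3LYP-D3(BJ)/def2-SVP in the gas phase on the chair path, -18.3 kcal/mol, and that on the boat path, -18.3 kcal/mol, are about the same.

B: How do the two paths stand against each other, then?

A: The chair path is favoured over the boat path, of the paths computed, and the barrier in electronic energy above the reactant at its lowest located minimum at ωB97M-V/def2-TZVP//B3LYP-D3(BJ)/def2-SVP in the gas phase of the boat path lies 4.1 kcal/mol above that of the chair path.

B: And with the energies from the geometry optimisation itself?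

A: The barrier in electronic energy above the reactant at its lowest located minimum at B3LYP-D3(BJ)/def2-SVP in the gas phase on the chair path, 26.1 kcal/mol, is lower than that on the boat path, 29.2 kcal/mol.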